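`CC[n:9]1[n:6][c:2](-c2cccc(Cl)c2)[o:1][c:5]1=O`

Take the two bonds C2-O1 and N9-C5 in this reaction: `CC[n:9]1[n:6][c:2](-c2cccc(Cl)c2)[o:1][c:5]1=O>>CC[N-:9][N+:6]#[C:2]c1cccc(Cl)c1.O=[C:5]=[O:1]`. The step drawn here, read from left to right, is a loss of carbon dioxide from a 1,3,4-oxadiazol-2(3H)-one to a nitrile imine. What do you have to do to the drawing? You break C2-O1 and you break N9-C5, and no new bond forms between atoms that were apart. Now look at the reactant. It is a five-membered ring, and you can read it off as O1, C2, N6, N9, C5, with O1 and N9 both bonded to C5. What sits on these atoms? C5 carries a carbonyl oxygen outside the ring. N9 carries an ethyl group. C2 carries a phenyl ring with a chlorine at a meta position. What do the two breaks leave you with? You get two molecules. One is carbon dioxide: C5 with its carbonyl oxygen and with O1, which leaves C2 and stays on C5. C5-O1, a single bond in the ring, rises to a double bond. The other is an open chain: the ethyl group on N9, then N6, then C2, then the chlorinated phenyl ring. C2-N6, written as a double bond in the ring, is drawn as a triple bond in this product. And the formal charges? The reactant has none. In the open chain N9 has a formal negative charge and N6 a formal positive one.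

Nothing was optimised in a solvent model: the gas-phase geometries are kept, and the energy in such a model is computed on them as they are; every barrier here is an electronic energy at B3LYP-D3(BJ)/def2-SVP; as its zero a barrier has the reactant at its lowest located minimum. This step has a barrier of 51.4 kcal/mol in a conductor-like polarizable continuum model of acetonitrile and one of 52.1 kcal/mol in the SMD (solvation model based on density) continuum model of acetonitrile; the shift with the change of model is +0.7 kcal/mol. With 111 steps of this class counted, a median shift of +0.5 kcal/mol is found, and a span of +0.2 kcal/mol to +0.8 kcal/mol for eight of ten; this step, itself counted, lies within that span. If a further step of this class is in question, add 0.5 kcal/mol to its barrier in the conductor-like model of acetonitrile to estimate the one in the SMD model of acetonitrile, in most cases within 0.3 kcal/mol, the farthest that the span runs from its median; the margin is as wide as the shift scatters in the class and says nothing of a model's accuracy; more than half of the median shift is margin here (0.3 kcal/mol of 0.5 kcal/mol): the direction carries to a further step, the size much less so. This step's barrier by the rule is 51.4 kcal/mol plus 0.5 kcal/mol, which is 51.9 kcal/mol, and the calculation in the SMD model of acetonitrile has 52.1 kcal/mol, so that 0.2 kcal/mol lies between the two, inside the margin; without the 0.5 kcal/mol of the rule the gap is 0.7 kcal/mol.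

How often such an estimate holds was counted on some computed cases of the class; for further cases it may hold less often.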